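Let us start with what stands on the board. The enol `C/[CH:2]=[CH:5]/O` has a methyl group on C2 and a hydroxyl group on C5, and C2 and C5 share the double bond. The amide `C[NH:8][CH:9]=O` has a methyl group and a hydrogen on N8, while C9 is the formyl carbon, with its carbonyl oxygen and a hydrogen. In the product `C[NH:8][C@@H:5](O)[C@H:2](C)[CH:9]=O` the formyl group sits on C2, and the methylamino group sits on C5 next to the hydroxyl group. Reading the two sides against each other, C9-C2 forms, N8-C5 forms and N8-C9 breaks. The bond C5-C2 drops to a single bond. The reacting atoms C2, C5, N8 and C9 make a ring of four atoms at the transition state.

What would one expect from the drawings alone? The forecaster reasoned that the oxygen lone pair of the enol pushes electron density onto C2, so C2 should attack the weakly electrophilic C9. It pictured C5 turning cation-like, propped up by its hydroxyl group. Only then, the forecaster thought, would N8 swing over to C5 as the amide bond lets go. From this it expected C9-C2 to change before N8-C5, and it expected a path in two stages through one transition state. The forecaster argued that the amide is a reluctant electrophile and the enol an indifferent nucleophile, so the barrier should be high, with charge separation unassisted. It judged the breaking of the amide bond to be the hardest part, so the transition state should sit late.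

Now we walk the path, and we need two conventions. For energies: unless something else is named, an energy here is an electronic energy at B3LYP-D3(BJ)/def2-SVP in the gas phase, and a barrier is counted from the complex of the two partners. For the bonds: bond orders are Wiberg bond orders in the IAO basis.

We begin at the reactant end and look at where the four ring atoms stand: at 1% of the stretch of the path in which the bonds change the electronic energy at B3LYP-D3(BJ)/def2-SVP in the gas phase is 19.2 kcal/mol above the complex of the two partners, with C9-C2 at 2.48 Å (bond order 0.05), N8-C5 at 2.59 Å (0.01), N8-C9 at 1.40 Å (1.11).

Next we ask how high the top is. At the geometry's own level we find a barrier of 51.5 kcal/mol in electronic energy above the complex of the two partners at B3LYP-D3(BJ)/def2-SVP in the gas phase. Beside it the single-point calculation sets a barrier of 53.3 kcal/mol in electronic energy above the complex of the two partners at ωB97M-V/def2-TZVP//B3LYP-D3(BJ)/def2-SVP in the gas phase. On the height, the blind forecast of 40.0 kcal/mol for the barrier in electronic energy above the complex of the two partners at B3LYP-D3(BJ)/def2-SVP in the gas phase was 11.5 kcal/mol too low.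

Where on the stretch does that top lie? The transition state lies at 43% of the stretch of the path in which the bonds change. As to its position, the blind forecast that the transition state would be late does not hold: judged by how far the bond changes have come, the transition state is central.

Then comes the sequence of the bond changes. For the new carbon-carbon bond and the amide bond the computed path is clear: along the path N8-C9 lags behind C9-C2. For the two new bonds, the blind forecast that C9-C2 would change before N8-C5 along the path stays open: the calculation does not settle it. The forecast that the path would run in two stages does not hold: the path has a single stage.

Finally we go to the product end and look at the same three distances, with the nitrogen now on its new carbon: at 98% of the stretch of the path in which the bonds change the electronic energy at B3LYP-D3(BJ)/def2-SVP in the gas phase is 12.6 kcal/mol above the complex of the two partners, with C9-C2 at 1.54 Å (bond order 0.94), N8-C5 at 1.47 Å (0.96), N8-C9 at 2.24 Å (0.14).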